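Look first at what sits on the reacting atoms. In `C[N-:3][N+:2]#[C:6]C(F)(F)F` you see a methyl group on N3 and a trifluoromethyl group on C6, with N2 between them. N3 carries the formal negative charge and N2 the formal positive charge. In `CC(=O)N[C:9](C)=[CH2:4]` C9 bears a methyl group and an amide nitrogen with an acetyl group on it, while C4 is a methylene end. Here is the whole step: `C[N-:3][N+:2]#[C:6]C(F)(F)F.CC(=O)N[C:9](C)=[CH2:4]>>CC(=O)N[C@@:9]1(C)[N:3](C)[N:2]=[C:6](C(F)(F)F)[CH2:4]1`.

As drawn, from left to right, this step is a 1,3-dipolar cycloaddition of a nitrile imine to an alkene.

Which bonds must change? C6-C4 is a new bond and N3-C9 is a new bond, so a five-membered ring closes. C4-C9 drops to a single bond, and N2-C6 drops from a triple to a double bond.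

What would you forecast from these structures alone? The forecaster reasoned that the trifluoromethyl group should make C6 more electrophilic. It thought that the amide nitrogen should make C4 nucleophilic. The forecaster argued that this match should give a strong orbital interaction. The forecaster judged that the methyl group on N3 and the loss of conjugation in the alkene should work against it. It reasoned that a high-energy dipole and a carbon-carbon pi bond should give way to a stable ring, and that this should release energy.

So how high is the climb? You need a convention before you can answer. What follows is electronic energy at ωB97M-V/def2-TZVP on geometries from B3LYP-D3(BJ)/def2-SVP in the gas phase, with each barrier counted from the complex of the two partners, wherever nothing else is named. The calculation gives a barrier of 11.4 kcal/mol in electronic energy above the complex of the two partners at ωB97M-V/def2-TZVP//B3LYP-D3(BJ)/def2-SVP in the gas phase. The blind forecast of 10.0 kcal/mol for the barrier in electronic energy above the complex of the two partners at ωB97M-V/def2-TZVP//B3LYP-D3(BJ)/def2-SVP in the gas phase lies 1.4 kcal/mol under the calculated value and counts as a hit.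

Now keep the structures and change only the level. One set of structures, the saddle point and the minima on both sides as optimised at B3LYP-D3(BJ)/def2-SVP, gives a barrier in electronic energy above the complex of the two partners in the gas phase of 10.5 kcal/mol at B3LYP-D3(BJ)/def2-SVP, 9.5 kcal/mol at PBE0-D3(BJ)/def2-SVP, 9.2 kcal/mol at PBE0-D3(BJ)/def2-TZVP, 10.9 kcal/mol at ωB97X-D/6-311+G(d,p) and 11.4 kcal/mol at ωB97M-V/def2-TZVP. Take the comparisons one at a time. First, with B3LYP-D3(BJ)/def2-SVP as the reference, PBE0-D3(BJ)/def2-SVP//B3LYP-D3(BJ)/def2-SVP moves the barrier, counted from the complex of the two partners, by no more than 1.0 kcal/mol, in electronic energy in the gas phase: the two values count as about the same. Second, with B3LYP-D3(BJ)/def2-SVP as the reference, PBE0-D3(BJ)/def2-TZVP//B3LYP-D3(BJ)/def2-SVP gives a barrier, counted from the complex of the two partners, that is 1.3 kcal/mol lower, in electronic energy in the gas phase. Third, with B3LYP-D3(BJ)/def2-SVP as the reference, ωB97X-D/6-311+G(d,p)//B3LYP-D3(BJ)/def2-SVP moves the barrier, counted from the complex of the two partners, by no more than 0.4 kcal/mol, in electronic energy in the gas phase: the two values count as about the same.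

Where does the step lead? The geometry's own level reports a reaction energy of -57.5 kcal/mol in electronic energy between the minima at the two ends of the path at B3LYP-D3(BJ)/def2-SVP in the gas phase. The path ends with a reaction energy of -67.3 kcal/mol in electronic energy between the minima at the two ends of the path at ωB97M-V/def2-TZVP//B3LYP-D3(BJ)/def2-SVP in the gas phase. The blind forecast of -50.0 kcal/mol for the reaction energy in electronic energy between the minima at the two ends of the path at ωB97M-V/def2-TZVP//B3LYP-D3(BJ)/def2-SVP in the gas phase lies 17.3 kcal/mol over the calculated value.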